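On seeing the structures, the forecaster thought of a shift of one carbon group across three atoms. That much can be read off the drawing. In the reactant `[H]/N=[CH:7]/[C:3](=C)/[C:2](O)=[N:5]/C` the carbon C7 carries its own imine nitrogen and hangs on C3. C3 is joined to C2, and C2 bears the hydroxyl group and is doubly bonded to N5, which holds the methyl group. In the product `[H]/N=[CH:7]/[N:5](C)[C:2](O)=[C:3]=C` the same carbon sits on nitrogen. C3-C7 breaks and C7-N5 forms. C2-C3 rises to a double bond, and C2-N5 drops to a single bond. The four atoms C7, C3, C2 and N5 make up the ring of the transition state.

The forecaster reasoned that such a migration of a carbon group should be costly. It thought that C7 would have to hold two partial bonds at once in a tight four-atom arrangement. The forecaster argued that the imine nitrogen on C7 could give the bridging carbon some relief, and that the hydroxyl group on C2 might help as well. Even with that help it expected a high barrier.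

On the look of the transition state, the forecaster reasoned from the product. It thought that the cumulated double bonds and the lost conjugation should make the step uphill. The forecaster concluded that the transition state would be late, with the look of the product. The forecaster pictured both changing bonds as long contacts, and it guessed the breaking bond to be somewhat the longer of the two.

Now to what the calculation finds, geometry to begin with. The saddle point shows lengths of 1.55 Å for C7-N5 and 1.80 Å for C3-C7 at the transition state. For scale, the calculation gives a C3-C7 distance of 1.49 Å at the reactant end of the path, and for the new bond it gives a C7-N5 distance of 1.38 Å at the product end of the path. The saddle point has a single imaginary frequency of 370i cm-1, and within that motion C3-C7 makes up 80% of the stretching of the two forming and breaking bonds in the imaginary mode.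

How far have the two bonds come by then? A note on terms: the bond orders are of Wiberg's kind, in the IAO basis and the charges are IAO charges, at B3LYP-D3(BJ)/def2-SVP. The calculation gives a bond order of 0.79 for C7-N5 at the transition state and a bond order of 0.62 for C3-C7. On that scale C7-N5 stands at 69% of its change in bond order, while C3-C7 stands at 40% of its change in bond order. In the calculation the two forming and breaking bonds have made 55% of their change in bond order on average. As for the course of the path, the path has a single stage.

The charges tell how the migrating carbon and its two partners fare. The calculation gives a charge of -0.35 e on N5 at the reactant end of the path and a charge of -0.13 e on N5 at the transition state. On the migrating carbon it gives a charge of 0.13 e on C7, and on the carbon it leaves a charge of -0.13 e on C3.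

How high is the climb? On the energies, what follows is electronic energy at ωB97M-V/def2-TZVP on geometries from B3LYP-D3(BJ)/def2-SVP in the gas phase wherever nothing else is named, with each barrier counted from the minimum at the reactant end of the path. The calculation gives a 64.3 kcal/mol barrier in electronic energy above the minimum at the reactant end of the path at ωB97M-V/def2-TZVP//B3LYP-D3(BJ)/def2-SVP in the gas phase. For the whole step it gives a reaction energy of 21.5 kcal/mol in electronic energy between the minima at the two ends of the path at ωB97M-V/def2-TZVP//B3LYP-D3(BJ)/def2-SVP in the gas phase.

That leaves the guesses, one at a time. On the height of the climb, the blind forecast of 47.0 kcal/mol for the barrier in electronic energy above the minimum at the reactant end of the path at ωB97M-V/def2-TZVP//B3LYP-D3(BJ)/def2-SVP in the gas phase came out 17.3 kcal/mol too low. On the new bond, the blind forecast of 1.98 Å for C7-N5 at the transition state came out 0.43 Å too long. On the old bond, the forecast of 2.08 Å for C3-C7 came out 0.28 Å too long. On where the saddle point lies along the path, the blind forecast that the transition state would be late does not hold: this is a central transition state.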